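I start with the drawing, group by group. The step is `O=C(C(F)(F)F)/[CH:6]=[S+:5]/[O-:3].COC(=O)C[C:9]#[CH:1]>>COC(=O)C[C:9]1=[CH:1][C@H:6](C(=O)C(F)(F)F)[S:5][O:3]1`. C6 carries one hydrogen and a carbonyl group, and that carbonyl carbon carries a trifluoromethyl group. C6 is double-bonded to S5. S5 holds the formal plus charge and carries O3, which holds the formal minus charge. So C6, S5 and O3 make one chain, with C6 at one end and O3 at the other.

The partner is a terminal alkyne. C1 carries only a hydrogen. C9 carries a methylene group, and that methylene group leads on to a methyl ester. The ester carbonyl therefore sits one carbon away from C9. The trifluoromethyl carbonyl sits directly on C6.

Now the bonds. I read the new links off the product as drawn. C6-C1 forms. O3-C9 forms. C6-S5 drops to a single bond. C1-C9 is drawn triple on the left and double on the right. The drawn product has a five-membered ring, made of C9, C1, C6, S5 and O3. C6 keeps its hydrogen and its carbonyl group. C9 keeps its methylene arm.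

The step drawn here, read from left to right, is a 1,3-dipolar cycloaddition of a sulfine (a thiocarbonyl oxide) to an alkyne. This sulfine has two forms, and this step starts from the one with the larger group on carbon across from the oxygen; its barrier and reaction energy count from that form alone.

Now I want numbers, so I fix my terms. Energies are given in electronic energy at B3LYP-D3(BJ)/def2-SVP in the gas phase and a barrier is counted from the complex of the two partners, unless something else is named. The bond orders are of Wiberg's kind, in the IAO basis and the charges are IAO charges.

I put my eye on the two forming bonds, C6-C1 and O3-C9. 26% of the way along the stretch of the path in which the bonds change, the electronic energy at B3LYP-D3(BJ)/def2-SVP in the gas phase lies 17.3 kcal/mol above the complex of the two partners; C6-C1 measures 2.31 Å (bond order 0.21), O3-C9 measures 2.31 Å (0.16).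

Where does the transition state lie? The transition state is reached at 38% of the stretch of the path in which the bonds change. I note its shape. The reacting atoms form a ring of five atoms there. The carbonyl group on C6 is s-cis: its oxygen stands on the same side of its bond to C6 as the double bond C6-S5.

How high is it? The calculation gives a barrier that comes to 19.2 kcal/mol in electronic energy above the complex of the two partners at B3LYP-D3(BJ)/def2-SVP in the gas phase. Beside it stands a barrier that comes to 26.4 kcal/mol in electronic energy above the complex of the two partners at ωB97M-V/def2-TZVP//B3LYP-D3(BJ)/def2-SVP in the gas phase.

How far have the bonds come at the transition state? Judged by how far the bond changes have come at the transition state, 32% on average (under 40% early, over 60% late), the transition state is early; the per cent of the stretch says where it lies on the way, which is another measure. Along the path the bonds change in one stage.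

I return to C6-C1 and O3-C9. 50% of the way along the stretch of the path in which the bonds change, the electronic energy at B3LYP-D3(BJ)/def2-SVP in the gas phase lies 16.6 kcal/mol above the complex of the two partners; C6-C1 measures 2.02 Å (bond order 0.56), O3-C9 measures 2.06 Å (0.44). The point at 50% of that stretch is not the path's end: its energy stands 70.3 kcal/mol above the minimum at the product end of the path. This step has a reaction energy of -53.7 kcal/mol in electronic energy between the minima at the two ends of the path at B3LYP-D3(BJ)/def2-SVP in the gas phase. Oxidised sulfur needs a larger basis than def2-SVP. This step's reaction energy is better taken from ωB97M-V/def2-TZVP, which on the same geometries gives -47.8 kcal/mol.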